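I begin with the ring of atoms in which the bonds change, and I write the step down: `C=C[C:4]#[N+:1][O-:2].CS[C:6]1=[CH:9]C(=O)C=CC1=O>>C=C[C:4]1=[N:1][O:2][C@@H:9]2C(=O)C=CC(=O)[C@:6]12SC`. At the transition state the reacting atoms form a ring of five atoms: C4, N1, O2, C9 and C6. The step drawn here, read from left to right, is a 1,3-dipolar cycloaddition of a nitrile oxide to an alkene.

Now I read the left side. One molecule has a triple bond between C4 and N1. N1 carries a formal plus charge and O2 a formal minus charge. A vinyl group sits on C4. The other molecule is a six-membered ring with two ketone groups. C6 carries a sulfur with a methyl group, and C9 carries a hydrogen.

Now the right side. There is one molecule, and C6 and C9 belong to both of its rings. Two bonds form: C4-C6 and O2-C9. C6-C9 drops to a single bond. As drawn, C4-N1 is triple on the left and double on the right.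

That settles the bonds. Next come the energies. This one saddle point has one structure, yet which number do I call its barrier? Which kind of energy do I quote? From where do I count?

I fix my convention now: unless the sentence names something else, read every energy as electronic energy at ωB97M-V/def2-TZVP on geometries from B3LYP-D3(BJ)/def2-SVP in the gas phase and every barrier as measured from the separated molecules. I start with the bare value, and the calculation finds a barrier that comes to 14.0 kcal/mol in electronic energy above the separated molecules at ωB97M-V/def2-TZVP//B3LYP-D3(BJ)/def2-SVP in the gas phase.

I go on one kind at a time. I write down a barrier that comes to 14.5 kcal/mol in electronic energy with zero-point energy above the separated molecules at ωB97M-V/def2-TZVP//B3LYP-D3(BJ)/def2-SVP in the gas phase. Next I note a barrier that comes to 14.1 kcal/mol in enthalpy above the separated molecules at ωB97M-V/def2-TZVP//B3LYP-D3(BJ)/def2-SVP in the gas phase.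

One definition comes in here. The free energy of activation is the Gibbs energy of the saddle point minus that of the starting state, each with its enthalpy and entropy terms at the chosen temperature and standard state. I note a barrier that comes to 27.6 kcal/mol in free energy (harmonic, 1 atm) above the separated molecules at ωB97M-V/def2-TZVP//B3LYP-D3(BJ)/def2-SVP in the gas phase. Going from electronic energy to free energy (harmonic, 1 atm) at B3LYP-D3(BJ)/def2-SVP in the gas phase raises the barrier, counted from the separated molecules, by 13.6 kcal/mol.

The low modes are next on my list. Treating them gives a barrier that comes to 28.3 kcal/mol in free energy (low modes after Grimme, 1 atm) above the separated molecules at ωB97M-V/def2-TZVP//B3LYP-D3(BJ)/def2-SVP in the gas phase. Then I change the standard state. The harmonic treatment gives a barrier that comes to 25.7 kcal/mol in free energy (harmonic, 1 M) above the separated molecules at ωB97M-V/def2-TZVP//B3LYP-D3(BJ)/def2-SVP in the gas phase. The low-mode treatment gives a barrier that comes to 26.4 kcal/mol in free energy (low modes after Grimme, 1 M) above the separated molecules at ωB97M-V/def2-TZVP//B3LYP-D3(BJ)/def2-SVP in the gas phase.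

Now the starting point. So far I have counted from the separated molecules. The two partners also form a complex, and that minimum stands at the reactant end of the path. Counted from there, I get a barrier that comes to 21.1 kcal/mol in electronic energy above the complex of the two partners at ωB97M-V/def2-TZVP//B3LYP-D3(BJ)/def2-SVP in the gas phase. I want the distance between the two zeros. Counted from the complex of the two partners the barrier in electronic energy at B3LYP-D3(BJ)/def2-SVP in the gas phase is 9.9 kcal/mol higher than counted from the separated molecules. Keep basis-set superposition in mind: with a double-zeta basis, partners that sit close use each other's basis functions, so the complex and the saddle point both come out a few kcal/mol too low relative to the separated molecules.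

Last, I look at where the step leads. The step has a reaction energy that comes to -17.6 kcal/mol in electronic energy between the minima at the two ends of the path at B3LYP-D3(BJ)/def2-SVP in the gas phase. The step shows a reaction energy that comes to -28.3 kcal/mol in electronic energy between the minima at the two ends of the path at ωB97M-V/def2-TZVP//B3LYP-D3(BJ)/def2-SVP in the gas phase.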